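`[BH3-:1][NH3+:4].C/[N:9]=[CH:2]/c1cccc(C#N)c1`

An aryl ring and one hydrogen sit on the imine carbon C2, a methyl group sits on the imine nitrogen N9, and three hydrogens each sit on boron B1 and nitrogen N4 of the amine borane: `[BH3-:1][NH3+:4].C/[N:9]=[CH:2]/c1cccc(C#N)c1>>[BH2:1][NH2:4].C[NH:9][CH2:2]c1cccc(C#N)c1`. The step drawn here, read from left to right, is a transfer of two hydrogens from an amine borane to an imine. In the amine borane, B1 and N4 are joined by a single bond, drawn with a formal negative charge on B1 and a formal positive charge on N4. H1 is one of the hydrogens on B1, and H4 is one of those on N4. In the imine, C2 and N9 share a double bond. The aryl ring on C2 is a benzene ring with a cyano group meta to C2. H4 passes from N4 to N9: the bond H4-N4 breaks and the bond H4-N9 forms. H1 passes from B1 to C2: the bond B1-H1 breaks and the bond H1-C2 forms. The C2-N9 bond drops to a single bond. This gives a secondary amine, with N9 bearing the methyl group, the former H4 and C2, and C2 bearing the ring and two hydrogens. B1 and N4 each end with two hydrogens, and the product is drawn with no formal charges on them. Each barrier stands above the separated molecules; every barrier here is an electronic energy at B3LYP-D3(BJ)/def2-SVP; a solvent model enters by single points alone, on the geometries optimised in the gas phase. For this step a barrier of 6.6 kcal/mol in the gas phase stands beside one of 12.0 kcal/mol in a conductor-like polarizable continuum model of toluene: the change of medium shifts the barrier by +5.4 kcal/mol. Taking the 117 counted steps of the class together, the barrier shifts by a median of +5.2 kcal/mol, in eight of ten steps by +3.7 kcal/mol to +6.1 kcal/mol; this step, itself counted, lies within that span. If a further step of this class is in question, the estimate of the barrier in the conductor-like model of toluene is the value in the gas phase plus 5.2 kcal/mol; the margin that goes with the estimate is 1.5 kcal/mol, the farthest that the span runs from its median; what the margin covers is the shift's spread among the counted steps, not a model's error. Carried out on this step, the rule gives 6.6 kcal/mol plus 5.2 kcal/mol, that is 11.8 kcal/mol; the calculation in the conductor-like model of toluene gives 12.0 kcal/mol, so that 0.2 kcal/mol lies between the two, inside the margin; with nothing added the gap would be 5.4 kcal/mol. This step's gas-phase barrier is better taken from ωB97M-V/def2-TZVP, which on the same geometries gives 13.7 kcal/mol.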